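The alkene `[CH2:6]=[C:1](C)OC` has two different ends. C1 carries a methoxy group and a methyl group, and the oxygen of the methoxy group is bonded directly to C1. C6 is a bare methylene end with two hydrogens. The other molecule, `[CH2:4]=[N+:9]=[N-:5]`, is a three-atom chain with different ends as well: C4 is a methylene carbon, N9 is the central nitrogen and N5 is the terminal nitrogen.

Which bonds can form between these two molecules? Each end of the chain must find one end of the double bond, and there are two ways to do that. On the substituted carbon at nitrogen path C4-C6 forms and N5-C1 forms, which gives `CO[C@@:1]1(C)[CH2:6][CH2:4][N:9]=[N:5]1`. There the carbon with the methoxy and methyl groups is bonded to nitrogen. On the substituted carbon at carbon path C4-C1 forms and N5-C6 forms, which gives `CO[C:1]1(C)[CH2:4][N:9]=[N:5][CH2:6]1`. There the same carbon is bonded to C4. On both paths C1-C6 drops to a single bond and C4-N9 drops to a single bond, and each product has a ring of five atoms.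

Which way should the structures point? The forecaster reasoned that the highest filled orbital of the chain would lie mainly on C4. It reasoned that this orbital would meet the empty orbital of the alkene. The forecaster mistakenly expected the largest lobe of that empty orbital on C6, though the donating methoxy group puts it on C1. On that premise, the match should put C4 on C6 and leave N5 to close onto C1. The forecaster judged that C1 with its two groups would be approached more readily by the slim nitrogen end than by the methylene carbon C4. The forecaster expected that the substituted carbon at nitrogen path would have the lower barrier.

Now the two barriers. What follows is electronic energy at ωB97M-V/def2-TZVP on geometries from B3LYP-D3(BJ)/def2-SVP in the gas phase wherever nothing else is named, with each barrier counted from the separated molecules. The blind forecast that the substituted carbon at nitrogen path would have the lower barrier does not hold: the barrier in electronic energy above the separated molecules at ωB97M-V/def2-TZVP//B3LYP-D3(BJ)/def2-SVP in the gas phase on the substituted carbon at nitrogen path, 23.6 kcal/mol, and that on the substituted carbon at carbon path, 24.3 kcal/mol, are about the same. Put as one gap, the barrier in electronic energy above the separated molecules at ωB97M-V/def2-TZVP//B3LYP-D3(BJ)/def2-SVP in the gas phase of the substituted carbon at carbon path and that of the substituted carbon at nitrogen path lie 0.7 kcal/mol apart, which counts as about the same. The substituted carbon at nitrogen path and the substituted carbon at carbon path lie too close to name a winner.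

What then separates the two transition states? On either path the reacting atoms form a ring of five atoms at this point. The charges are IAO charges and the bond orders are of Wiberg's kind, in the IAO basis, at B3LYP-D3(BJ)/def2-SVP. How far have the bonds come? The transition state is early in both paths, and the mean share of their change in bond order that the two forming bonds have made at the transition state of the substituted carbon at nitrogen path, 31%, and that at the transition state of the substituted carbon at carbon path, 36%, are about the same.

How evenly do the two forming bonds of each path advance? The synchronicity at the transition state of the substituted carbon at carbon path, 0.93, is larger than that at the transition state of the substituted carbon at nitrogen path, 0.84.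

Where does the charge sit on the reacting atoms? Start with the methylene carbon of the chain: the charge on C4 at the transition state of the substituted carbon at nitrogen path, -0.27 e, is more positive than that at the transition state of the substituted carbon at carbon path, -0.30 e. For the terminal nitrogen, the charge on N5 at the transition state of the substituted carbon at nitrogen path, -0.16 e, is more negative than that at the transition state of the substituted carbon at carbon path, -0.09 e. The carbon with the methoxy group carries 0.18 e on C1 at the transition state of the substituted carbon at nitrogen path, against 0.21 e on C1 at the transition state of the substituted carbon at carbon path. The methylene end of the alkene carries -0.33 e on C6 at the transition state of the substituted carbon at nitrogen path, against -0.38 e on C6 at the transition state of the substituted carbon at carbon path.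

And the two ring products? The reaction energy in electronic energy between the separate, relaxed molecules of the two sides at ωB97M-V/def2-TZVP//B3LYP-D3(BJ)/def2-SVP in the gas phase on the substituted carbon at carbon path, -32.2 kcal/mol, is higher than that on the substituted carbon at nitrogen path, -35.9 kcal/mol.

One question remains: how far does the gap hang on the method? The barrier in electronic energy above the separated molecules at B3LYP-D3(BJ)/def2-SVP in the gas phase on the substituted carbon at carbon path, 20.5 kcal/mol, is higher than that on the substituted carbon at nitrogen path, 19.0 kcal/mol.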